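For the reaction `Fc1cc(F)cc([C:9]([O:1][CH2:3][CH:8]=[CH2:4])=[CH2:5])c1>>Fc1cc(F)cc([C:9](=[O:1])[CH2:5][CH2:4][CH:8]=[CH2:3])c1`, which bonds change between which atoms, and what barrier does the calculation give for the step?

The reactant `[CH2:4]=[CH:8][CH2:3][O:1][C:9](=[CH2:5])c1cc(F)cc(F)c1` is an ether whose oxygen O1 links two carbon fragments. On one side, O1 is bonded to C9, a vinyl carbon that carries a phenyl ring with a fluorine on each of the two meta positions and is doubly bonded to the methylene end C5. On the other side, O1 is bonded to C3, the methylene carbon of an allyl group. C3 is joined to the methine carbon C8, and C8 is doubly bonded to the methylene end C4.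

The step drawn here, read from left to right, is a Claisen-type [3,3]-sigmatropic rearrangement of an allyl vinyl or allyl aryl ether, sulfide or amine.

The reacting atoms make up the chain C5, C9, O1, C3, C8, C4. Each end of that chain, C5 and C4, bears two hydrogens and no other group. The phenyl ring stands on C9, and its fluorines are outside the chain. One bond forms and one breaks: C5-C4 forms, joining the two ends of the chain, and O1-C3 breaks. Four further bonds change order as drawn: C9-O1 rises to a double bond, C5-C9 drops to a single bond, C3-C8 rises to a double bond, and C8-C4 drops to a single bond. At the saddle point the reacting atoms form a ring of six atoms, boat in shape.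

The product `[CH2:3]=[CH:8][CH2:4][CH2:5][C:9](=[O:1])c1cc(F)cc(F)c1` is a ketone. C9 now bears the carbonyl oxygen O1, the aryl ring and C5. The new bond C5-C4 gives a link of two methylene groups, which ends at C8 with its terminal double bond to C3.

Gas phase, electronic energies, barriers from the reactant at its lowest located minimum; the geometries come from B3LYP-D3(BJ)/def2-SVP.

From B3LYP/def2-SVP to B3LYP-D3(BJ)/def2-SVP this step's barrier goes from 31.6 kcal/mol to 27.7 kcal/mol: by -3.9 kcal/mol.

Its class, 2,091 steps computed alike, has a median of -3.3 kcal/mol for that change, with eight of ten from -5.2 kcal/mol to -1.6 kcal/mol: this step lies inside that span.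

What to allow for on a next step of this class computed alike: 1.9 kcal/mol around the barrier at B3LYP/def2-SVP with the class's median added, as in eight of ten or more of these steps.

On this step itself 31.6 kcal/mol with the median added gives 28.3 kcal/mol, 0.6 kcal/mol from the 27.7 kcal/mol at B3LYP-D3(BJ)/def2-SVP: within that allowance.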